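Which bonds change in the step `[BH3-:5][NH3+:9].C[C:6](CC(F)(F)F)=[O:3]>>[BH2:5][NH2:9].C[C@H:6](CC(F)(F)F)[OH:3]`, and what stands at its reacting atoms?

As drawn, from left to right, this step is a transfer of two hydrogens from an amine borane to a carbonyl group.

C6 is the carbonyl carbon of the ketone: it carries a methyl group on one side and, on the other, a methylene group that bears the trifluoromethyl group, and it is doubly bonded to O3. In the amine borane, B5 and N9 are joined by a single bond; B5 carries three hydrogens, among them H5, and a formal negative charge, while N9 carries three hydrogens, among them H9, and a formal positive charge. The hydrogen H5 passes from boron to carbon: B5-H5 breaks and H5-C6 forms. The hydrogen H9 passes from nitrogen to oxygen: H9-N9 breaks and H9-O3 forms. The two hydrogens start on neighbouring atoms, B5 and N9, and end on neighbouring atoms, C6 and O3. C6-O3 drops to a single bond, and O3 is the hydroxyl oxygen of the alcohol `C[C@@H:6]([OH:3])CC(F)(F)F`. In that alcohol C6 bears four different groups and is drawn with one configuration. The other product is `[BH2:5][NH2:9]`, in which B5 and N9 each carry two hydrogens and no formal charge.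

A solvent model enters by single points alone, on the geometries optimised in the gas phase; all barriers rest on electronic energies from B3LYP-D3(BJ)/def2-SVP; the zero of every barrier is the separated molecules. From a conductor-like polarizable continuum model of acetonitrile to the SMD (solvation model based on density) continuum model of acetonitrile this step's barrier goes from 8.3 kcal/mol to 9.7 kcal/mol; the shift with the change of model is +1.4 kcal/mol. In the class as counted, 292 steps, a median shift of +1.4 kcal/mol is found, and a span of +1.1 kcal/mol to +1.6 kcal/mol for eight of ten; this step, itself counted, lies within that span. As for a further step of this class, add 1.4 kcal/mol to the value in the conductor-like model of acetonitrile, and the result estimates that step's barrier in the SMD model of acetonitrile, in most cases within 0.3 kcal/mol, the farthest that the span runs from its median; what the margin covers is the shift's spread among the counted steps, not a model's error. For the step at hand, 8.3 kcal/mol plus 1.4 kcal/mol gives 9.7 kcal/mol, the very value computed in the SMD model of acetonitrile, to the tenth; without the 1.4 kcal/mol of the rule the gap is 1.4 kcal/mol.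

How often such an estimate holds was counted on some computed cases of the class; for further cases it may hold less often.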